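The reaction `[H]/N=[C:8](\C(=O)O)[CH2:4][CH3:7]>>[CH2:7]=[CH2:4].[H]/N=[CH:8]/C(=O)O` asks for one new bond, C8-H7, and for the loss of two, C7-H7 and C4-C8, while C4-C7 rises to a double bond. Read from the structures, C8 is doubly bonded to nitrogen and carries the carboxylic acid group, and neither of these attachments is touched. Its other substituent is an ethyl group, with C4 on C8 and the methyl carbon C7 at the end of the chain, and the step takes that group apart. H7 starts on C7 and ends on C8, and C4 with C7 leaves as `[CH2:7]=[CH2:4]`, while `[H]/N=[CH:8]/C(=O)O` remains. At the saddle point the reacting atoms C8, C4, C7 and H7 form a ring of four atoms. That saddle point and the minima on both sides were optimised at B3LYP-D3(BJ)/def2-SVP, and each other level discussed here is a single point on those geometries.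

Questions stay open for this one saddle point. How high is the barrier at each level, and how far apart do the levels put it? And what does each level give for the energy between the two ends of the path?

Energies are given in electronic energy at B3LYP-D3(BJ)/def2-SVP in the gas phase, unless something else is named, and a barrier is counted from the minimum at the reactant end of the path. On the optimised path the step has an 80.1 kcal/mol barrier in electronic energy above the minimum at the reactant end of the path at B3LYP-D3(BJ)/def2-SVP in the gas phase. The first single point gives an 82.9 kcal/mol barrier in electronic energy above the minimum at the reactant end of the path at M06-2X/def2-TZVP//B3LYP-D3(BJ)/def2-SVP in the gas phase. The second single point arrives at an 83.9 kcal/mol barrier in electronic energy above the minimum at the reactant end of the path at ωB97M-V/def2-TZVP//B3LYP-D3(BJ)/def2-SVP in the gas phase.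

The two ends of the path are the next matter. The optimised minima give a reaction energy in electronic energy between the minima at the two ends of the path at B3LYP-D3(BJ)/def2-SVP in the gas phase that comes to 21.9 kcal/mol. The first single point yields a reaction energy in electronic energy between the minima at the two ends of the path at M06-2X/def2-TZVP//B3LYP-D3(BJ)/def2-SVP in the gas phase that comes to 22.0 kcal/mol. The second single point yields a reaction energy in electronic energy between the minima at the two ends of the path at ωB97M-V/def2-TZVP//B3LYP-D3(BJ)/def2-SVP in the gas phase that comes to 22.1 kcal/mol.

How far does each single point stand from the level at which the geometry was found? Set against B3LYP-D3(BJ)/def2-SVP, M06-2X/def2-TZVP//B3LYP-D3(BJ)/def2-SVP raises the barrier, counted from the minimum at the reactant end of the path, by 2.8 kcal/mol, both in electronic energy in the gas phase. For the second single point, set against B3LYP-D3(BJ)/def2-SVP, ωB97M-V/def2-TZVP//B3LYP-D3(BJ)/def2-SVP raises the barrier, counted from the minimum at the reactant end of the path, by 3.9 kcal/mol, both in electronic energy in the gas phase.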